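What sits on the reacting atoms? The reaction as drawn is `C/[CH:2]=[CH:6]/[CH:9]=[CH2:3].C/[N:8]=[CH:4]/c1ccncc1>>C[C@H:2]1[CH:6]=[CH:9][CH2:3][C@@H:4](c2ccncc2)[N:8]1C`. In the diene `[CH2:3]=[CH:9]/[CH:6]=[CH:2]/C`, C2 carries a methyl group and C3 is a bare methylene end. In the imine `C/[N:8]=[CH:4]/c1ccncc1`, N8 carries a methyl group and C4 carries a pyridine ring. What must change? C3-C4 forms and C2-N8 forms. C9-C6 rises to a double bond. C3-C9 drops to a single bond, C6-C2 drops to a single bond, and C4-N8 drops to a single bond.

The step drawn here, read from left to right, is a hetero-Diels-Alder reaction of a diene with a heterodienophile.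

How high should the climb be, judged from the drawing alone? The forecaster judged the imine to be a weak partner for a plain diene. It reasoned that a carbon-nitrogen double bond would be a poorer partner than an activated alkene. It expected a barrier like that of a plain diene meeting a weak partner, or a little above that. The forecaster reasoned that two strong single bonds would replace two weaker pi bonds and that the reaction would run clearly downhill. It expected less release than in an all-carbon case, since the new carbon-nitrogen single bond would be weaker relative to the pi bond lost and both reactants would give up conjugation.

Before any number can be weighed, its terms have to be fixed: unless the sentence names something else, read every energy as electronic energy at ωB97M-V/def2-TZVP on geometries from B3LYP-D3(BJ)/def2-SVP in the gas phase and every barrier as measured from the separated molecules.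

The endo saddle point, whose reacting atoms form a ring of six, has a barrier that comes to 23.0 kcal/mol above the separated molecules, in electronic energy at ωB97M-V/def2-TZVP//B3LYP-D3(BJ)/def2-SVP in the gas phase. The blind forecast of 30.0 kcal/mol for the barrier in electronic energy above the separated molecules at ωB97M-V/def2-TZVP//B3LYP-D3(BJ)/def2-SVP in the gas phase came out 7.0 kcal/mol too high.

Is the bare electronic value the one to quote? The next kind of energy gives a barrier that comes to 25.0 kcal/mol above the separated molecules, in electronic energy with zero-point energy at ωB97M-V/def2-TZVP//B3LYP-D3(BJ)/def2-SVP in the gas phase. Then comes a barrier that comes to 24.0 kcal/mol above the separated molecules, in enthalpy at ωB97M-V/def2-TZVP//B3LYP-D3(BJ)/def2-SVP in the gas phase. What does a free energy say? The calculation has a barrier that comes to 39.1 kcal/mol above the separated molecules, in free energy (harmonic, 1 atm) at ωB97M-V/def2-TZVP//B3LYP-D3(BJ)/def2-SVP in the gas phase. How much hangs on the low modes? Their other treatment yields a barrier that comes to 39.5 kcal/mol above the separated molecules, in free energy (low modes after Grimme, 1 atm) at ωB97M-V/def2-TZVP//B3LYP-D3(BJ)/def2-SVP in the gas phase.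

A standard state is the reference concentration to which the free energy of a dissolved species is referred. With the change of standard state comes a barrier that comes to 37.2 kcal/mol above the separated molecules, in free energy (harmonic, 1 M) at ωB97M-V/def2-TZVP//B3LYP-D3(BJ)/def2-SVP in the gas phase. The low-mode version is a barrier that comes to 37.6 kcal/mol above the separated molecules, in free energy (low modes after Grimme, 1 M) at ωB97M-V/def2-TZVP//B3LYP-D3(BJ)/def2-SVP in the gas phase.

Does the figure depend on the method applied to the same structures? One set of structures, the saddle point and the minima on both sides as optimised at B3LYP-D3(BJ)/def2-SVP, gives a barrier in electronic energy above the separated molecules in the gas phase of 17.4 kcal/mol at B3LYP-D3(BJ)/def2-SVP, 20.1 kcal/mol at M06-2X/6-311+G(d,p), 22.4 kcal/mol at ωB97X-D/6-311+G(d,p), 20.5 kcal/mol at ωB97X-D/def2-SVP and 23.0 kcal/mol at ωB97M-V/def2-TZVP.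

Where does the step leave the product `C[C@H]1C=CC[C@@H](c2ccncc2)N1C`? The step shows a reaction energy of -25.4 kcal/mol between the minima at the two ends of the path, in electronic energy at ωB97M-V/def2-TZVP//B3LYP-D3(BJ)/def2-SVP in the gas phase. The molecules show a reaction energy of -31.2 kcal/mol between the separate, relaxed molecules of the two sides, in electronic energy at ωB97M-V/def2-TZVP//B3LYP-D3(BJ)/def2-SVP in the gas phase. The blind forecast of -27.0 kcal/mol for the reaction energy in electronic energy between the separate, relaxed molecules of the two sides at ωB97M-V/def2-TZVP//B3LYP-D3(BJ)/def2-SVP in the gas phase came out 4.2 kcal/mol too high.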